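What changes in this ring closure when one oxygen atom goes into the side chain of the alkyne?

The single change is that oxygen atom: the trifluoromethyl member starts from `C#CCC(F)(F)F`, the trifluoromethoxy member from `C#CCOC(F)(F)F`. Everything else stays as it is, including the partner `CN(C)C(=O)C=[N+]=[N-]`. Let us draw the reaction of the trifluoromethyl member and keep it in front of us: `CN(C)C(=O)[CH:6]=[N+:7]=[N-:8].FC(F)(F)C[C:2]#[CH:4]>>CN(C)C(=O)[C@H:6]1[N:7]=[N:8][CH:4]=[C:2]1CC(F)(F)F`. Read the labels slowly. C6 carries the dimethylamide carbonyl group, N8 is the terminal nitrogen, C2 is the alkyne carbon with the side chain, and C4 is the alkyne carbon with the hydrogen. C6-C2 forms, N8-C4 forms, and a ring of five atoms closes.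

Now locate the change. C2 gains a bond, and a methylene stands next to C2 in both members. The oxygen sits between that methylene and the trifluoromethyl carbon. The change is neither on an atom that gains a bond nor next to one; it is further off.

Two questions are open. How high is the barrier in each member? And how do the new bonds at C2 and C4 stand at each transition state?

Energies come first. Unless something else is named, barriers are counted from the separated molecules and given in electronic energy, in the gas phase, at ωB97M-V/def2-TZVP//B3LYP-D3(BJ)/def2-SVP. For this pair, from the trifluoromethoxy member to the trifluoromethyl member the barrier in electronic energy above the separated molecules at ωB97M-V/def2-TZVP//B3LYP-D3(BJ)/def2-SVP in the gas phase goes up by 1.1 kcal/mol, from 18.0 kcal/mol to 19.1 kcal/mol.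

Now look at each member's transition state. In each, the reacting atoms form a ring of five atoms, and the carbonyl group on C6 is s-trans. To follow the bonds we need a yardstick: bond orders are Wiberg bond orders in the IAO basis, at B3LYP-D3(BJ)/def2-SVP. Start at C2, the carbon with the side chain: how far has C6-C2 come? Then go to C4: how far has N8-C4 come? And how evenly do the two change? The two members are about the same in the mean share of their change in bond order that the two forming bonds have made, the share of its change in bond order that C6-C2 has made, the share of its change in bond order that N8-C4 has made and the synchronicity, all at the transition state. Within the trifluoromethoxy member, at the transition state of the trifluoromethoxy member, C6-C2 and N8-C4 are about equally far along. As for the place of the saddle point on the path, the transition state is early in both members.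

Where does the step end for each member? The reaction energy in electronic energy between the separate, relaxed molecules of the two sides at ωB97M-V/def2-TZVP//B3LYP-D3(BJ)/def2-SVP in the gas phase for the trifluoromethoxy member, -54.5 kcal/mol, and that for the trifluoromethyl member, -53.5 kcal/mol, are about the same.

One comparison remains, a second pair of barriers to lay beside the first: the barrier in electronic energy above the separated molecules at B3LYP-D3(BJ)/def2-SVP in the gas phase for the trifluoromethoxy member, 11.1 kcal/mol, is lower than that for the trifluoromethyl member, 12.6 kcal/mol.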